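Which groups sit on the reacting atoms of `C/[CH:7]=[N:1]/[O:8][CH2:2]C>>C/[CH:7]=[N+:1](/[O-:8])[CH2:2]C`? C2 is a methylene carbon with a methyl group on it. N1 is doubly bonded to C7, and C7 bears a methyl group and one hydrogen. O8 stands between N1 and C2.

The steps classed with this one are steps that start from one molecule, taken from two public data sets and computed anew; they share one pattern of bonds with it: a carbon-nitrogen bond forms and a carbon-oxygen bond breaks. The sorting looks at the changing bonds and at which of them share an atom, at nothing beyond in the molecule; the members hold up to 10 non-hydrogen atoms.

What is the reactant? `C/[CH:7]=[N:1]/[O:8][CH2:2]C` is an oxime ether: an open chain with no ring and no formal charge, in which O8 has two neighbours, N1 and C2, and N1 has two neighbours, O8 and C7.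

Which bonds change between the labelled atoms? In this one step C2-O8 breaks and C2-N1 forms: the ethyl group changes its neighbour from O8 to N1, within one molecule.

What is new in the product? `C/[CH:7]=[N+:1](/[O-:8])[CH2:2]C` is an isomer of the reactant, a nitrone. N1 now has three neighbours and bears a formal positive charge. O8 is bonded to N1 alone and bears a formal negative charge.

Both barriers count from the minimum at the reactant end of the path, at B3LYP-D3(BJ)/def2-SVP in the gas phase, with geometries and harmonic frequencies of that level; in this class one molecule passes through the saddle point. At absolute zero the vibrations still hold energy, the zero-point energy; its change up to the saddle point corrects the electronic barrier. This step's barrier is 75.2 kcal/mol in electronic energy and 73.0 kcal/mol with zero-point energy: a correction of -2.2 kcal/mol. 111 steps of the class are counted: their median correction is -1.9 kcal/mol, and four of five run from -2.2 kcal/mol to -1.4 kcal/mol; this step's correction lies at the lower end of that range. To estimate a further step of this class, take 1.9 kcal/mol off its electronic barrier and expect to be within 0.5 kcal/mol, as for at least four in five counted steps. Checked on this step itself: 73.3 kcal/mol from the rule, 73.0 kcal/mol from the calculation, a distance of 0.3 kcal/mol, inside the margin.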